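Look at the two reactants as drawn before you think about anything else. The amide `C[C:4](N)=[O:9]` has its carbonyl carbon C4 carrying a methyl group and an amino group, with O9 double-bonded to it. The ynol `O[C:3]#[CH:5]` has a hydroxyl group on C3 and a lone hydrogen on C5, the two carbons joined by a triple bond. The product `C[C:4]1(N)[O:9][C:3](O)=[CH:5]1` is one molecule with a ring of four atoms, made of C4, O9, C3 and C5.

Which bonds must change? Two are new: C4-C5 forms and O9-C3 forms. Inside the partners, C4-O9 drops to a single bond, and C3-C5 drops to a double bond. The methyl and amino groups remain on C4, and the hydroxyl group remains on C3.

What would you say about the saddle point from the drawings alone? A forecaster who saw only the structures reasoned from the polarity of the partners. The forecaster thought that the hydroxyl group pushes electron density onto C5. The forecaster held that C4 is the electrophilic site of the amide and that the amino group dulls it. It reasoned that C5 would therefore engage C4 strongly, and that O9 would have only a distant contact with C3. The carbon-carbon contact was expected to be the more developed of the two new bonds at the transition state.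

How long are the two contacts? The calculation gives a saddle point with C4-C5 at 2.51 Å and O9-C3 at 1.66 Å at the transition state. For the carbon-carbon contact, the forecast of 2.05 Å for C4-C5 came out 0.46 Å too short. For the oxygen-carbon contact, the forecast of 2.35 Å for O9-C3 came out 0.69 Å too long.

Lengths of different kinds of bond are awkward to set side by side, and you need a common scale. A word on that scale: bond orders are Wiberg bond orders in the IAO basis and charges are IAO charges, at B3LYP-D3(BJ)/def2-SVP on the data set's geometries. On how far each has come: C4-C5 has made 12% of its change in bond order at the transition state, and O9-C3 has made 54% of its change in bond order. On which bond is further along: the blind forecast that C4-C5 would be further along than O9-C3 at the transition state does not hold: at the transition state, C4-C5 is less advanced than O9-C3. How uneven is the whole four-atom picture? The calculation gives a synchronicity of 0.37 at the transition state. The two bonds inside the partners appear as C4-O9 with a bond order of 1.28 at the transition state and C3-C5 with a bond order of 2.08.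

Where does the charge sit in that ring? The calculation puts -0.60 e on C5 and 0.50 e on C4. These are the two atoms of the long contact. And which side does the saddle point look like? Counting both new bonds, on average the two forming bonds stand at 33% of their change in bond order, and this is an early transition state.

Now the cost. The forecaster argued that a four-centre addition should be costly and that the uneven geometry would keep the cost finite. It reasoned that the hydroxyl group would help, and that the amino group would work against this by stabilising the carbonyl of the reactant. The forecaster thought that the absence of solvent would leave the developing charge separation unsupported.

Before any energy, the conventions: the level is B3LYP-D3/TZVP in the gas phase and the energies are given in electronic energy, unless something else is named; a barrier is counted from the separate reactants, each as the data set optimised it on its own. The energies are the RGD1 data set's own, at B3LYP-D3/TZVP; the set assigned the saddle point to this reaction with a trained classifier and reports no path followed from it at a DFT level; bond orders and charges are ours, at B3LYP-D3(BJ)/def2-SVP on the data set's geometries. How high is the climb? The calculation gives a 43.2 kcal/mol barrier in electronic energy at B3LYP-D3/TZVP in the gas phase (above the separate reactants, each as the data set optimised it on its own). On that figure, the blind forecast of 33.0 kcal/mol for the barrier in electronic energy at B3LYP-D3/TZVP in the gas phase (above the separate reactants, each as the data set optimised it on its own) came out 10.2 kcal/mol too low. How do the two sides compare? The calculation gives a reaction energy of -12.0 kcal/mol in electronic energy at B3LYP-D3/TZVP in the gas phase (between the molecules of the two sides, each as the data set optimised it on its own). For the way back, opening the ring again, the calculation gives a reverse barrier of 55.2 kcal/mol in electronic energy at B3LYP-D3/TZVP in the gas phase (above the product as the data set optimised it on its own).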